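Here is the problem as it is set. You are given the rearrangement `C/[CH:8]=[CH:4]/[O:1][C:6](N)=O>>C[C@H:8]([C:6](N)=O)[CH:4]=[O:1]`, a single molecule on each side. What follows is electronic energy at B3LYP-D3/TZVP in the gas phase wherever nothing else is named, with each barrier counted from the reactant as the data set optimised it on its own. The RGD1 data set gives the energies, at B3LYP-D3/TZVP; ours, on the set's geometries, are the bond orders and charges, at B3LYP-D3(BJ)/def2-SVP; the set assigned the saddle point to this reaction with a trained classifier, and it reports no path followed from it at a DFT level. How high is the barrier of this step, and what is its reaction energy?

Begin with the drawn structures, and do it with me. In the reactant, O1 carries the carbamoyl carbon C6 and is itself attached to C4, which is double-bonded to C8; C8 bears the methyl group. In the product, C6 sits on C8, and C4 and O1 make up an aldehyde group. Which bonds change, then? C6-C8 forms and C6-O1 breaks. Next to them, C4-O1 rises to a double bond and C4-C8 drops to a single bond. How many atoms take part? Four: O1, C4, C8 and C6, so the reacting atoms close a ring of four at the saddle point.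

What would you say about that saddle point with the structures alone in front of you? A forecaster who saw no number of the calculation tried just that. The forecaster reasoned that a four-centre shift gives the migrating carbon poor overlap with both of its partners at once. It reasoned that the enol oxygen should be a reluctant leaving group with no outside nucleophile to help. The forecaster thought that the carbonyl character of C6 would soften this, so that C8 could push electron density into C6 as in an addition to a carbonyl group. It expected the amino group to support positive character at C6. The forecaster concluded that both changing bonds should be stretched at the saddle point, with the forming bond expected to be the longer of the two. On the energy, the forecaster judged that a unimolecular shift of this kind should be costly even with that help.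

Now the geometry. The calculation places C6-C8 at 2.18 Å and C6-O1 at 1.88 Å at the transition state. On the forming bond: the forecast of 2.10 Å for C6-C8 was 0.08 Å too short, which counts as a hit. On the breaking bond: the forecast of 1.95 Å for C6-O1 was 0.07 Å too long, which counts as a hit.

How far has each bond changed in that one picture? A word on the quantities: the charges are IAO charges and the bond orders are of Wiberg's kind, in the IAO basis, at B3LYP-D3(BJ)/def2-SVP on the data set's geometries. The calculation gives a C6-C8 bond order of 0.32 at the transition state and a C6-O1 bond order of 0.40. In shares of the change: C6-C8 has made 34% of its change in bond order, and C6-O1 has made 60% of its change in bond order. The two flanking bonds show a C4-O1 bond order of 1.42 and a C4-C8 bond order of 1.39. And the polarity the forecaster spoke of? The calculation finds a charge of 0.53 e on C6, a charge of -0.43 e on O1 and a charge of -0.29 e on C8.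

That brings you to the question that was asked. For the climb the calculation gives a barrier in electronic energy at B3LYP-D3/TZVP in the gas phase (above the reactant as the data set optimised it on its own) that comes to 60.5 kcal/mol. On the barrier: the blind forecast of 42.0 kcal/mol for the barrier in electronic energy at B3LYP-D3/TZVP in the gas phase (above the reactant as the data set optimised it on its own) was 18.5 kcal/mol too low. Between the two sides the calculation finds a -4.7 kcal/mol reaction energy in electronic energy at B3LYP-D3/TZVP in the gas phase (between the molecules of the two sides, each as the data set optimised it on its own). For the way back it gives a reverse barrier in electronic energy at B3LYP-D3/TZVP in the gas phase (above the product as the data set optimised it on its own) that comes to 65.2 kcal/mol.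

In short: a barrier of 60.5 kcal/mol in electronic energy at B3LYP-D3/TZVP in the gas phase (above the reactant as the data set optimised it on its own); a reaction energy of -4.7 kcal/mol in electronic energy at B3LYP-D3/TZVP in the gas phase (between the molecules of the two sides, each as the data set optimised it on its own).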